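What does the step `C[C@:9](O)([O:1]N)[CH:8]=[O:6]>>C[C@@:9]1(O)[O:6][C@H:8]1[O:1]N` do to its bonds, how does its barrier stand among the steps of its class, and what allowance does a next step of that class need? Sorted by what happens to the bonds, this step stands with steps that start from one molecule, from two public data sets, recomputed alike, in which likewise two carbon-oxygen bonds form, a carbon-oxygen bond breaks and a carbon-oxygen double bond becomes a single bond. Membership goes by the changing bonds and by which of them share an atom, not by what else the molecule bears; the largest member has 10 non-hydrogen atoms. In the reactant, C9 carries four groups other than hydrogen: a methyl group, a hydroxyl group, the oxygen O1 and the aldehyde carbon C8. O1 carries an amino group, which makes the whole substituent on C9 an aminooxy group. Next to C9, the aldehyde carbon C8 has one hydrogen and the double bond to O6. O1 moves from C9 to the neighbouring carbon: C9-O1 breaks and C8-O1 forms. In the same step, the aldehyde oxygen O6 bonds to C9: C9-O6 forms, and C8-O6 drops to a single bond. At the saddle point, the reacting atoms C9, O1, C8 and O6 form a ring of four atoms. New in the product `C[C@@:9]1(O)[O:6][C@H:8]1[O:1]N` is a three-membered ring of C9, O6 and C8. C9 now bears O6 in the place of O1, and C8 bears O1, O6 and its hydrogen. C9 is a stereocentre in both structures as drawn, and C8 is a new one in the product. Gas phase, electronic energies, barriers from the minimum at the reactant end of the path; the geometries come from B3LYP-D3(BJ)/def2-SVP. This step's barrier is 52.2 kcal/mol at B3LYP/def2-SVP and 52.8 kcal/mol at B3LYP-D3(BJ)/def2-SVP: it moves by +0.6 kcal/mol. For that change the class's median is -0.2 kcal/mol over 72 steps computed alike; eight of ten lie between -0.8 kcal/mol and +0.4 kcal/mol; this step lies over the upper end of that span. A small median move, -0.2 kcal/mol: the allowance is what to mind; the barrier at B3LYP-D3(BJ)/def2-SVP of a next step computed alike is estimated by its barrier at B3LYP/def2-SVP with the class's median added, give or take 0.6 kcal/mol: it held in eight of ten or more of these steps. This step's own barriers, 52.2 kcal/mol at B3LYP/def2-SVP and 52.8 kcal/mol at B3LYP-D3(BJ)/def2-SVP, differ by 0.6 kcal/mol; once the median is added the distance is 0.8 kcal/mol (the sum: 52.0 kcal/mol): outside the allowance; for this one step adding the median widens the miss. This step is one of the 72 steps counted.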